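A: Look at what is drawn. In the methyl member, `C=[C:2]([C:4](C)=[C:7]=O)[CH2:5]C`, an ethyl group hangs on C2 through C5, and C2 is joined to C4, which carries the ketene carbon C7. The whole step is `C=[C:2]([C:4](C)=[C:7]=O)[CH2:5]C>>C=[C:2]=[C:4](C)[C:7](=O)[CH2:5]C`.
B: C5-C2 breaks and C5-C7 forms. Those atoms and C4 close a ring of four at the transition state. What is changed in the partner?
A: Only the group on C4. The amino member is `C=[C:2]([C:4](N)=[C:7]=O)[CH2:5]C`, giving `C=[C:2]=[C:4](N)[C:7](=O)[CH2:5]C`. C4 itself takes no new bond and gives none up, but it stands between C2 and C7, next to both ends of the shift.
B: What would one expect from that alone?
A: The forecaster reasoned that an amino lone pair on C4 would push density into the cumulated system and raise the starting ketene. It thought the same lone pair could help spread the charge being reorganised over C2, C4 and C7 at the transition state. The forecaster also argued that the amino product would be stabilised by a push-pull link to the new ketone (a mistaken premise, since the amino group and the ketone both sit on C4 and are only cross-conjugated), and that the transition state would share in this. Methyl was expected to do neither, so the amino member should have the lower barrier.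
B: State the convention before any energy.
A: Here barriers are counted from the minimum at the reactant end of the path; unless something else is named they are given in electronic energy, in the gas phase, at ωB97M-V/def2-TZVP//B3LYP-D3(BJ)/def2-SVP. On the order of the two members, the blind forecast that the amino member would have the lower barrier holds: the barrier in electronic energy above the minimum at the reactant end of the path at ωB97M-V/def2-TZVP//B3LYP-D3(BJ)/def2-SVP in the gas phase for the methyl member, 78.8 kcal/mol, is higher than that for the amino member, 73.1 kcal/mol.
B: And the size of the gap?
A: The barrier in electronic energy above the minimum at the reactant end of the path at ωB97M-V/def2-TZVP//B3LYP-D3(BJ)/def2-SVP in the gas phase of the amino member lies 5.7 kcal/mol below that of the methyl member. The blind forecast of 4.0 kcal/mol for the gap by which the amino member would lie below the other, both barriers taken in electronic energy above the minimum at the reactant end of the path at ωB97M-V/def2-TZVP//B3LYP-D3(BJ)/def2-SVP in the gas phase, came out 1.7 kcal/mol too small, which counts as a hit.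
B: Now the transition states. How far have the two bonds at C5 come?
A: For that, bond orders are Wiberg bond orders in the IAO basis, at B3LYP-D3(BJ)/def2-SVP. In the calculation, at the transition state of the methyl member, C5-C2 and C5-C7 are about equally far along.
B: Across the pair?
A: The two members are about the same in the mean share of their change in bond order that the two forming and breaking bonds have made, the share of its change in bond order that C5-C7 has made, the share of its change in bond order that C5-C2 has made and the synchronicity, all at the transition state. As to its place on the path, the transition state is central in both members.
B: Where does each step end?
A: At the product end, the reaction energy in electronic energy between the minima at the two ends of the path at ωB97M-V/def2-TZVP//B3LYP-D3(BJ)/def2-SVP in the gas phase for the amino member, 0.1 kcal/mol, is lower than that for the methyl member, 6.3 kcal/mol.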